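What changes at the selenium in this step, and between which atoms?

Start with the drawing: `C[Se:2]c1ccc(C#N)cc1.C[C:8](=[O:4])[O:5][OH:7]>>C[Se@:2](c1ccc(C#N)cc1)=[O:7].C[C:8]([OH:4])=[O:5]`. As drawn, from left to right, this step is an oxidation of a selenide to the selenoxide by a peracid.

On the left side, Se2 carries two carbon groups, a methyl group and a benzene ring, and that ring bears a cyano group para to the selenium; this molecule is `C[Se:2]c1ccc(C#N)cc1`. Se2 has no oxygen neighbour here. Its partner is peracetic acid, `C[C:8](=[O:4])[O:5][OH:7]`. In that molecule a methyl group sits on the carbonyl carbon C8, and O4 is the carbonyl oxygen. O5 links C8 to O7, the terminal oxygen of the peroxide chain, and O7 carries H7.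

On the right side stand the selenoxide `C[Se@@:2](=[O:7])c1ccc(C#N)cc1` and acetic acid `C[C:8](=[O:5])[OH:4]`. Two bonds are new there. Se2-O7 forms, which gives Se2 an oxygen as its third neighbour, drawn with a double bond, and the drawing also specifies a configuration at Se2. H7-O4 is new as well: H7 passes from O7 to O4. Two bonds are gone, O7-H7 and O7-O5, and both break at O7. On the right side, O7 carries no hydrogen and its only neighbour is Se2. O5, bonded to O7 on the left, has C8 as its only neighbour on the right. Inside the acid, O5-C8 rises to a double bond and C8-O4 drops to a single bond.

All energies are electronic energies in the gas phase; a reaction energy is the difference between the separate, relaxed molecules of the two sides; both levels are run on one set of geometries, from B3LYP-D3(BJ)/def2-SVP. The reaction energy of this step is -22.8 kcal/mol at B3LYP-D3(BJ)/def2-SVP, -28.6 kcal/mol at ωB97M-V/def2-TZVP, a shift of -5.8 kcal/mol. In this class, with 36 steps counted, the shift has its median at -5.4 kcal/mol; -6.0 kcal/mol to -4.1 kcal/mol holds eight of ten; this step, one of those counted, lies inside that span. Given a further step of the class, take 5.4 kcal/mol off its reaction energy at B3LYP-D3(BJ)/def2-SVP to estimate the one at ωB97M-V/def2-TZVP, give or take 1.3 kcal/mol (how far the span above reaches from its median); that margin is on the change of level alone. Worked on this step, -22.8 kcal/mol less 5.4 kcal/mol makes -28.2 kcal/mol; the value computed at ωB97M-V/def2-TZVP is -28.6 kcal/mol; the difference, 0.4 kcal/mol, is inside the margin.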